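Here is the cyclopropyl member as drawn: `C/[N:8]=[CH:5]/[CH:7]=[CH:4]\[O:6][C:3](=O)C1CC1>>C[N:8](/[CH:5]=[CH:7]\[CH:4]=[O:6])[C:3](=O)C1CC1`. C3 is the carbonyl carbon of an enol ester and carries the cyclopropyl ring. O6 ties C3 to the chain C4, C7, C5, which ends in the imine nitrogen N8 with its methyl group. The other member is `C/[N:8]=[CH:5]/[CH:7]=[CH:4]\[O:6][C:3](=O)C[Si](C)(C)C`, with a (trimethylsilyl)methyl group on C3 in place of the ring. Nothing else differs. The group that varies sits directly on C3, the atom where N8-C3 forms and O6-C3 breaks. The acyl group moves from oxygen to nitrogen. Along the chain, C4-O6 and C5-C7 rise to double bonds, and N8-C5 and C7-C4 drop to single bonds.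

The forecaster reasoned that the bent ring bonds of the cyclopropyl group would feed into the carbonyl and settle the reactant. It reasoned that this help would be largely lost once C3 carried both nitrogen and oxygen at the transition state. The forecaster expected that carbonyl to be a poorer target for the nitrogen. The forecaster thought that the (trimethylsilyl)methyl group would give the carbonyl much weaker help, which is probably mistaken, since that group's C-Si bond is also a good hyperconjugative donor. It also argued that this flexible group could turn away from the forming ring. The forecaster concluded that the (trimethylsilyl)methyl member would have the lower barrier and estimated the gap.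

The level is ωB97M-V/def2-TZVP//B3LYP-D3(BJ)/def2-SVP in the gas phase and the energies are given in electronic energy, unless something else is named; a barrier is counted from the reactant at its lowest located minimum. On the order of the two barriers, the blind forecast that the (trimethylsilyl)methyl member would have the lower barrier does not hold: the barrier in electronic energy above the reactant at its lowest located minimum at ωB97M-V/def2-TZVP//B3LYP-D3(BJ)/def2-SVP in the gas phase for the cyclopropyl member, 14.3 kcal/mol, is lower than that for the (trimethylsilyl)methyl member, 16.7 kcal/mol. The blind forecast of 1.5 kcal/mol for the gap by which the (trimethylsilyl)methyl member would lie below the other, both barriers taken in electronic energy above the reactant at its lowest located minimum at ωB97M-V/def2-TZVP//B3LYP-D3(BJ)/def2-SVP in the gas phase, came out 3.9 kcal/mol too large. Set side by side, the barrier in electronic energy above the reactant at its lowest located minimum at ωB97M-V/def2-TZVP//B3LYP-D3(BJ)/def2-SVP in the gas phase of the cyclopropyl member lies 2.4 kcal/mol below that of the (trimethylsilyl)methyl member.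

Now the two transition states. The bond orders are of Wiberg's kind, in the IAO basis and the charges are IAO charges, at B3LYP-D3(BJ)/def2-SVP. Turning to the bonds at C3 and the atoms they join, the two members are about the same in the share of its change in bond order that N8-C3 has made, the share of its change in bond order that O6-C3 has made, the charge on N8, the charge on O6 and the charge on C3, all at the transition state. The transition state is early in both members.

Next comes the end of the step, with the amide in hand: the reaction energy in electronic energy between the separate, relaxed molecules of the two sides at ωB97M-V/def2-TZVP//B3LYP-D3(BJ)/def2-SVP in the gas phase for the (trimethylsilyl)methyl member, -3.3 kcal/mol, is higher than that for the cyclopropyl member, -5.7 kcal/mol. One more look at the pair of barriers closes the comparison: the barrier in electronic energy above the reactant at its lowest located minimum at B3LYP-D3(BJ)/def2-SVP in the gas phase for the cyclopropyl member, 12.3 kcal/mol, is lower than that for the (trimethylsilyl)methyl member, 13.7 kcal/mol.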